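In `C[N-:5][N+:7]#[C:4]C(F)(F)F` the reacting carbon C4 carries the trifluoromethyl group and the reacting nitrogen N5 carries a methyl group, with N7 between them. In `CC(=O)O[C:2]1=[CH:3]CCC1` the ring carbon C2 bears the acetoxy oxygen, and its neighbour C3 bears a hydrogen. The C4-C2 bond forms and the N5-C3 bond forms, so a new ring is fused onto the carbocycle, as drawn in `CC(=O)O[C@]12CCC[C@H]1N(C)N=C2C(F)(F)F`.

How high would one place the saddle point from the structures alone? The forecaster reasoned that the trifluoromethyl group should make C4 the electrophilic end of the dipole. It reasoned that the ester oxygen should make C3 the nucleophilic carbon of the alkene. The forecaster judged that joining C4 to C2 would go against this pairing, and that building the new carbon-carbon bond at the carbon with four non-hydrogen neighbours would add to the climb. The forecaster thought that the high reactivity of such dipoles would keep the barrier moderate all the same.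

What of the reaction energy? The forecaster expected a strongly negative value, since it reasoned that two pi bonds would be traded for two sigma bonds and that the dipole would lose its charge separation.

A convention comes before any value: energies are given in electronic energy at ωB97M-V/def2-TZVP//B3LYP-D3(BJ)/def2-SVP in the gas phase, unless something else is named, and a barrier is counted from the separated molecules. For this saddle point the calculation finds a 4.6 kcal/mol barrier in electronic energy above the separated molecules at ωB97M-V/def2-TZVP//B3LYP-D3(BJ)/def2-SVP in the gas phase. On the height of the climb, the blind forecast of 14.0 kcal/mol for the barrier in electronic energy above the separated molecules at ωB97M-V/def2-TZVP//B3LYP-D3(BJ)/def2-SVP in the gas phase was 9.4 kcal/mol too high. Across the whole step there is a reaction energy of -77.9 kcal/mol in electronic energy between the separate, relaxed molecules of the two sides at ωB97M-V/def2-TZVP//B3LYP-D3(BJ)/def2-SVP in the gas phase. The blind forecast of -46.0 kcal/mol for the reaction energy in electronic energy between the separate, relaxed molecules of the two sides at ωB97M-V/def2-TZVP//B3LYP-D3(BJ)/def2-SVP in the gas phase was 31.9 kcal/mol too high.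

What does the same saddle point look like in another kind of energy? With vibrations included, going from electronic energy to electronic energy with zero-point energy at B3LYP-D3(BJ)/def2-SVP in the gas phase moves the barrier, counted from the separated molecules, by 0.9 kcal/mol, which counts as about the same. One kind further, going from electronic energy to enthalpy at B3LYP-D3(BJ)/def2-SVP in the gas phase moves the barrier, counted from the separated molecules, by 0.4 kcal/mol, which counts as about the same.

The free energy of activation is the difference in free energy between the transition state and the chosen starting point, and it is the quantity that enters a rate expression. In its plainest form the result is a 21.2 kcal/mol barrier in free energy (harmonic, 1 atm) above the separated molecules at ωB97M-V/def2-TZVP//B3LYP-D3(BJ)/def2-SVP in the gas phase. With the other treatment of the soft vibrations and the other standard state the computed value is an 18.8 kcal/mol barrier in free energy (low modes after Grimme, 1 M) above the separated molecules at ωB97M-V/def2-TZVP//B3LYP-D3(BJ)/def2-SVP in the gas phase.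

From where else can one count? The two partners form a complex on the way to the saddle point, and from it the optimised structures yield an 11.2 kcal/mol barrier in electronic energy above the complex of the two partners at ωB97M-V/def2-TZVP//B3LYP-D3(BJ)/def2-SVP in the gas phase.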